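Bonds to make and break, read straight off `N#Cc1cccc(-[c:9]2[n:7][n:6][cH:2][n:10][n:11]2)c1.CO[C:5]#[CH:3]>>CO[C:5]1=[CH:3][C@H:2]2[N:6]=[N:7][C@:9]1(c1cccc(C#N)c1)[N:11]=[N:10]2`: C9-C5 and C2-C3 have to form.

As drawn, from left to right, this step is a Diels-Alder reaction of an azine with an alkyne.

The left side holds two molecules. The azine is a six-membered ring of four nitrogens and two carbons, the carbons being C9 and C2. C9 carries a benzene ring, and that benzene ring has a cyano group meta to its bond to C9. C2 carries hydrogen. The alkyne has two triply bonded carbons, C5 and C3, with a methoxy group on C5 and hydrogen on C3.

The right side holds one molecule, a bicycle with C2 and C9 as its bridgeheads, linked by three bridges of two atoms each: N6 and N7, N10 and N11, C3 and C5. The new bond C9-C5 joins the methoxy-bearing alkyne carbon to the ring carbon with the benzene ring on it. The new bond C2-C3 joins the two carbons that bear hydrogen. No bond breaks outright. The drawing does show changed bond types: C5-C3, triple in the alkyne, is a double bond in the product, and N7-N6 and N11-N10 are drawn double there. C9-N7, C9-N11, N10-C2 and N6-C2 drop to single bonds. Both bridgeheads are drawn as stereocentres.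

Geometries, harmonic frequencies and energies are all computed at B3LYP-D3(BJ)/def2-SVP in the gas phase; both reaction energies are taken between the separate, relaxed molecules of the two sides, the reactant side's energy being taken off the product side's; the class is one in which two molecules become one. This step's reaction energy: -44.5 kcal/mol in electronic energy, -41.3 kcal/mol with zero-point energy; the correction is +3.2 kcal/mol. Every vibration keeps some energy even at absolute zero, its zero-point energy, and the correction is the change of that energy; one molecule made from two has more vibrations than the two had together. Taking every class together, over 30,156 computed steps in which two molecules become one, none larger than 28 non-hydrogen atoms, the median correction is +4.5 kcal/mol, four in five from +3.4 kcal/mol to +5.6 kcal/mol; a step of an unknown class can go by the rule by the count of molecules: add 4.5 kcal/mol to its electronic reaction energy, with a margin of 1.1 kcal/mol. That margin comes from the classes counted, most of them cycloadditions, and holds less often outside them. Narrowed to this class (182 counted steps) the median correction is +3.5 kcal/mol and four in five fall between +3.0 kcal/mol and +3.9 kcal/mol; this step lies inside that range. The reaction energy with zero-point energy of a further step of this class is estimated as its electronic reaction energy plus 3.5 kcal/mol, the margin being 0.5 kcal/mol (how far that range reaches from its median: at least four in five of the counted steps stay within that margin); the two margins come from how far the corrections scatter; the error of the level itself is in neither. For this step the count of molecules alone leads to -40.0 kcal/mol, the calculation to -41.3 kcal/mol: a gap of 1.3 kcal/mol, outside the count's margin of 1.1 kcal/mol. By the class's rule the estimate is -44.5 kcal/mol plus 3.5 kcal/mol, or -41.0 kcal/mol: a gap of 0.3 kcal/mol to the computed -41.3 kcal/mol, inside that rule's margin of 0.5 kcal/mol; of the two the class's rule lands nearer.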